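In `CC(=O)c1ccc([C@H:4]2[CH:2]=[CH:5][CH2:9][O:8][S@@:3]2=O)cc1>>CC(=O)c1ccc(/[CH:4]=[CH:2]\[CH:5]=[CH2:9])cc1.O=[S:3]=[O:8]`, C4 carries an aryl ring with an acetyl group para to it, one hydrogen, the sulfur S3 and the alkene carbon C2. As drawn, from left to right, this step is a retro-hetero-Diels-Alder loss of sulfur dioxide from a sultine to a diene.

What does the reactant hold? `CC(=O)c1ccc([C@H:4]2[CH:2]=[CH:5][CH2:9][O:8][S@@:3]2=O)cc1` is a six-membered ring running C4, C2, C5, C9, O8, S3 and back to C4. C2 and C5 each carry one hydrogen and share the ring's double bond. C9 is a methylene group between C5 and O8. S3 carries a further oxygen, doubly bonded and outside the ring. C4 and S3 are both drawn as stereocentres.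

Which bonds break? Two bonds break: C4-S3 and C9-O8. Both are ring bonds, and their loss leaves two fragments: S3 with O8 and its outer oxygen, and the four-carbon chain C4, C2, C5, C9.

What happens to the bonds within those fragments? C4-C2 rises to a double bond. C5-C9 rises to a double bond. C2-C5 drops to a single bond. O8-S3 rises to a double bond.

What is new in the products? `[CH2:9]=[CH:5]/[CH:2]=[CH:4]\c1ccc(C(C)=O)cc1` is the diene, with the C4-C2 double bond drawn cis, C5 and the aryl ring on the same side. C4 now bears the aryl ring and one hydrogen, and C9 is a methylene end. `O=[S:3]=[O:8]` is sulfur dioxide, in which S3 bears O8 and the oxygen that stood outside the ring.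

The geometries come from B3LYP-D3(BJ)/def2-SVP; the barriers, electronic energies in the gas phase, count from the reactant at its lowest located minimum. This step's numbers are for its endo transition state. At M06-2X/def2-TZVP this step's barrier is 28.3 kcal/mol, at ωB97M-V/def2-TZVP 28.5 kcal/mol: a move by +0.2 kcal/mol. The class's own record, 78 steps computed alike: a median move of -0.1 kcal/mol, eight of ten from -0.9 kcal/mol to +0.5 kcal/mol: this step lies inside that span. Between M06-2X/def2-TZVP and ωB97M-V/def2-TZVP the class's median move is small, -0.1 kcal/mol: on a next step of this class computed alike it is the allowance that counts: 0.8 kcal/mol around the barrier at M06-2X/def2-TZVP with the median added, as in eight of ten or more of these steps. Tried on this step: 28.2 kcal/mol expected, 28.5 kcal/mol found at ωB97M-V/def2-TZVP: off by 0.3 kcal/mol, inside the allowance.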